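Read as drawn, `COC(=O)C[N+:8]([CH-:7][CH:1]=[CH2:6])=[CH2:9]>>COC(=O)C[N:8]1[CH:7]=[CH:1][CH2:6][CH2:9]1` puts one substituent on its reacting atoms: N8 carries a methylene group, and that methylene carries the methyl ester group. The reacting carbons bear hydrogen alone. C6 and C9 are methylene ends, each with two hydrogens, while C7 and C1 are methine carbons with one hydrogen each. The ester carbonyl carbon stands two bonds from N8, outside the set of atoms whose bonding changes, and the ester group appears unaltered on both sides of the arrow.

The reactant `[CH2:6]=[CH:1][CH-:7][N+:8](=[CH2:9])CC(=O)OC` is an open chain of five reacting atoms, running C9, N8, C7, C1, C6. N8 is joined to C9 by a double bond and to C7 by a single bond. C7 is joined to C1 by a single bond, and C1 is joined to C6 by a double bond. The formal charges stand on neighbouring atoms: N8 is drawn with a positive charge and C7 with a negative charge.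

The product `COC(=O)CN1C=CCC1` is an uncharged five-membered ring of one nitrogen and four carbons, and the methylene with the ester group stands on the ring nitrogen.

The step drawn here, read from left to right, is a 1,5-electrocyclisation of a C-vinyl azomethine ylide.

One bond forms: C9-C6, the new bond between the two methylene ends, and it closes the ring. No bond breaks outright. C7-C1 rises to a double bond. N8-C9 drops to a single bond. C1-C6 drops to a single bond. No hydrogen moves from one atom to another, as each carbon of the chain has the same count of hydrogens on both sides of the arrow.

In the drawn product, N8 is a neutral nitrogen bonded to three carbons: C7, C9 and the methylene of the ester arm. The one double bond of the ring lies between C7 and C1, with C7 attached to N8. C6 and C9 are ring methylenes, with C9 attached to N8 and C6 attached to C1.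

At B3LYP-D3(BJ)/def2-SVP in the gas phase: electronic energies, counted from the minimum at the reactant end of the path; a bond's progress is the share made of its change in Wiberg bond order between the path's two ends. The barrier comes to 10.8 kcal/mol, the reaction energy to -38.5 kcal/mol. The saddle point in numbers: C9-C6 2.47 Å (bond order 0.45). The forming bond has come 32% of its way at the saddle point; the 95 steps of its class computed alike show a median of 31%, eight of ten between 30% and 33%: this step lies at the upper edge of that span, within a point of its end. Cut in two at their median reaction energy, -40.9 kcal/mol, these steps stand so: the more downhill half has its saddle points at a median of 31%, the other half at 32%: within a point of each other: in this class the two halves do not part; this step is of the less downhill half. Three classes computed alike, in the order of their median reaction energies, each with that median and with the median of how far the bonds have come at its saddle points: this step's class, 95 steps: -40.9 kcal/mol, 31%; a gas-phase addition of the O-H bond of a single water or alcohol molecule across a carbonyl oxide, 45 steps: -31.3 kcal/mol, 27%; a loss of dinitrogen from a 2,5-disubstituted tetrazole to a nitrile imine, 256 steps: +19.1 kcal/mol, 68%. In this step's class the bonds have come within 2 points of the class's median in eight of ten or more of the steps: so much to allow for on a next step of the class.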